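Two bonds matter to me in `C[Si](C)(C)c1cc[n:4]cc1.C#C[CH2:1][Br:9]>>C#C[CH2:1][n+:4]1ccc([Si](C)(C)C)cc1.[Br-:9]`: N4-C1 has to form and C1-Br9 has to break. As drawn, from left to right, this step is a Menshutkin-type alkylation of an azine at nitrogen by an alkyl halide. The ring of the first reactant has six members and carries a trimethylsilyl group. In the second reactant, C1 is the methylene carbon between the carbon-carbon triple bond and Br9. On the product side, N4 carries a formal positive charge and Br9 stands alone as bromide, so two neutral molecules go in and two ions come out.

When someone hands me a barrier for this step, what exactly am I being handed? How high is the saddle point between those two ends, which kind of energy stands behind the figure, and where does the count begin?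

I need a convention for the starting figure: the level is ωB97M-V/def2-TZVP//B3LYP-D3(BJ)/ma-def2-SVP (with p functions on hydrogen) in a conductor-like polarizable continuum model of acetonitrile and the energies are given in electronic energy, unless something else is named; a barrier is counted from the separated molecules; the geometries were optimised in that medium too. On that convention, the calculation gives a 15.3 kcal/mol barrier in electronic energy above the separated molecules at ωB97M-V/def2-TZVP//B3LYP-D3(BJ)/ma-def2-SVP (with p functions on hydrogen) in a conductor-like polarizable continuum model of acetonitrile. The saddle point itself stays put from here on, and only the bookkeeping changes, one term at a time.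

Zero-point energy is the vibrational energy that a molecule holds even in its lowest state. With that term included, the step has a 15.6 kcal/mol barrier in electronic energy with zero-point energy above the separated molecules at ωB97M-V/def2-TZVP//B3LYP-D3(BJ)/ma-def2-SVP (with p functions on hydrogen) in a conductor-like polarizable continuum model of acetonitrile. Enthalpy comes next, with a 15.9 kcal/mol barrier in enthalpy above the separated molecules at ωB97M-V/def2-TZVP//B3LYP-D3(BJ)/ma-def2-SVP (with p functions on hydrogen) in a conductor-like polarizable continuum model of acetonitrile. The free energy then enters with a 26.5 kcal/mol barrier in free energy (harmonic, 1 atm) above the separated molecules at ωB97M-V/def2-TZVP//B3LYP-D3(BJ)/ma-def2-SVP (with p functions on hydrogen) in a conductor-like polarizable continuum model of acetonitrile. Treating the low modes differently yields a 28.1 kcal/mol barrier in free energy (low modes after Grimme, 1 atm) above the separated molecules at ωB97M-V/def2-TZVP//B3LYP-D3(BJ)/ma-def2-SVP (with p functions on hydrogen) in a conductor-like polarizable continuum model of acetonitrile. The change of standard state gives a 24.6 kcal/mol barrier in free energy (harmonic, 1 M) above the separated molecules at ωB97M-V/def2-TZVP//B3LYP-D3(BJ)/ma-def2-SVP (with p functions on hydrogen) in a conductor-like polarizable continuum model of acetonitrile. Its counterpart with the Grimme treatment is a 26.2 kcal/mol barrier in free energy (low modes after Grimme, 1 M) above the separated molecules at ωB97M-V/def2-TZVP//B3LYP-D3(BJ)/ma-def2-SVP (with p functions on hydrogen) in a conductor-like polarizable continuum model of acetonitrile.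

So far every count began at two separate molecules. The two partners can also settle into a complex at the reactant end of the path, and that minimum is a starting point of its own. Counted from there, the step has a 16.9 kcal/mol barrier in electronic energy above the complex of the two partners at ωB97M-V/def2-TZVP//B3LYP-D3(BJ)/ma-def2-SVP (with p functions on hydrogen) in a conductor-like polarizable continuum model of acetonitrile. The free-energy count from the same complex gives a 20.3 kcal/mol barrier in free energy (harmonic, 1 M) above the complex of the two partners at ωB97M-V/def2-TZVP//B3LYP-D3(BJ)/ma-def2-SVP (with p functions on hydrogen) in a conductor-like polarizable continuum model of acetonitrile.

How far apart do the two starting points lie with the method used for the geometries? Counted from the complex of the two partners the barrier in electronic energy at B3LYP-D3(BJ)/ma-def2-SVP (with p functions on hydrogen) in a conductor-like polarizable continuum model of acetonitrile is 1.9 kcal/mol higher than counted from the separated molecules. The depth of the complex is no sharp number here: in a double-zeta basis close partners borrow each other's basis functions, and that lowers both the complex and the transition state by a few kcal/mol against the separated molecules.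

Where does the step lead? The path ends with a reaction energy in electronic energy between the minima at the two ends of the path at B3LYP-D3(BJ)/ma-def2-SVP (with p functions on hydrogen) in a conductor-like polarizable continuum model of acetonitrile that comes to -25.3 kcal/mol. The step has a reaction energy in electronic energy between the minima at the two ends of the path at ωB97M-V/def2-TZVP//B3LYP-D3(BJ)/ma-def2-SVP (with p functions on hydrogen) in a conductor-like polarizable continuum model of acetonitrile that comes to -21.0 kcal/mol.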